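Which groups sit on the reacting atoms of `COC(=O)[C:4]1=[C:2](C(C)(C)C)[CH2:6][C:9](=[O:3])[CH2:8]1>>COC(=O)[C:4]([C:2](C(C)(C)C)=[CH2:6])=[CH2:8].[C-:9]#[O+:3]`? C2 carries a tert-butyl group and C4 a methyl ester group, while C6 and C8 are methylene carbons, each bonded to the ketone carbon C9.

The step drawn here, read from left to right, is a cheletropic loss of carbon monoxide from a cyclic ketone to a diene.

What is each molecule? On the left stands `COC(=O)[C:4]1=[C:2](C(C)(C)C)[CH2:6][C:9](=[O:3])[CH2:8]1`, a five-membered ring of C4, C2, C6, C9 and C8, with C2-C4 drawn as a double bond and C9 doubly bonded to O3. On the right stand two molecules. `[CH2:8]=[C:4]([C:2](=[CH2:6])C(C)(C)C)C(=O)OC` is an open chain of four carbons in the sequence C8, C4, C2, C6. `[C-:9]#[O+:3]` is carbon monoxide, drawn with a negative charge on C9 and a positive charge on O3.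

Which bonds are gone? C6-C9 breaks and C8-C9 breaks. Both of these bonds end at C9, and C9 leaves the ring with O3 as its one partner.

Which bonds are new? No new connection between atoms appears, and no bond joins C6 to C8 on either side. C6-C2 rises to a double bond, and C4-C8 rises to a double bond. C2-C4 drops to a single bond. C9-O3 rises to a triple bond.

Reaction energies are differences between the separate, relaxed molecules of the two sides; the comparison is of electronic energies in the gas phase; the geometries come from B3LYP-D3(BJ)/def2-SVP and stay the same at both levels.

For this step the calculation gives a reaction energy of 32.2 kcal/mol at B3LYP/def2-SVP and of 34.8 kcal/mol at B3LYP-D3(BJ)/def2-SVP: a shift of +2.6 kcal/mol.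

In this class, with 454 steps counted, the shift has a median of +3.7 kcal/mol, eight of ten from +2.7 kcal/mol to +4.2 kcal/mol; among those counted, this step lies under that span.

As to a further step of the class, add 3.7 kcal/mol to the value at B3LYP/def2-SVP, and the result estimates its reaction energy at B3LYP-D3(BJ)/def2-SVP, with a margin of 1.0 kcal/mol, as far as that span reaches from the median; the margin tells how well the one level can stand in for the other in this class, not how accurate either is.

This step by the rule: 32.2 kcal/mol plus 3.7 kcal/mol comes to 35.9 kcal/mol, where B3LYP-D3(BJ)/def2-SVP gives 34.8 kcal/mol, a gap of 1.1 kcal/mol, outside the margin. With the geometries unchanged, a better level, ωB97M-V/def2-TZVP, gives this step a reaction energy of +27.4 kcal/mol.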